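`CO[c:9]1o[cH:5][cH:6][cH:7]1.C1CC1[CH:1]=[O:8]>>CO[C@:9]12O[C@H:5]([CH:6]=[CH:7]1)[C@H:1](C1CC1)[O:8]2`

`CS[c:9]1o[cH:5][cH:6][cH:7]1.C1CC1[CH:1]=[O:8]>>CS[C@:9]12O[C@H:5]([CH:6]=[CH:7]1)[C@H:1](C1CC1)[O:8]2`

The two reactions shown share their class: either one, taken from left to right as drawn, is a hetero-Diels-Alder reaction of a diene with a heterodienophile.

Same in both: the aldehyde partner `C1CC1[CH:1]=[O:8]`, with carbonyl carbon C1, carbonyl oxygen O8 and a cyclopropyl group on C1, and a furan ring with C9, C5, C6 and C7 as its carbons. Left-hand side of the methoxy member: `CO[c:9]1o[cH:5][cH:6][cH:7]1` plus the aldehyde. Left-hand side of the methylthio member: `CS[c:9]1o[cH:5][cH:6][cH:7]1` plus that aldehyde. Each right-hand side is one bicyclic molecule: `CO[C@:9]12O[C@H:5]([CH:6]=[CH:7]1)[C@H:1](C1CC1)[O:8]2` for the methoxy member, `CS[C@:9]12O[C@H:5]([CH:6]=[CH:7]1)[C@H:1](C1CC1)[O:8]2` for the methylthio member.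

Bond changes, for both members: C5-C1 and C9-O8 are the two new bonds, so a ring of six atoms closes through C1, C5, C6, C7, C9 and O8. Gone are the double bonds drawn at C1-O8, C5-C6 and C7-C9: each drops to a single bond. C6-C7 rises to a double bond. No pair of bonded atoms comes apart.

The one changed group is the methoxy group of the methoxy member, which is the methylthio group in the methylthio member. On both sides it sits directly on C9, one end of the new C9-O8 bond, joined through its oxygen or its sulfur. C5, the other furan carbon taking a new bond, lies across the ring oxygen from C9.

Gas phase and electronic energy are common to the four reaction energies; reactants and products keep the structures optimised at B3LYP-D3(BJ)/def2-SVP, at whichever level their energy is computed; right-hand side less left-hand side, taken between the separate, relaxed molecules of the two sides: that is either member's reaction energy; a difference of 1.0 kcal/mol or less is too close to call; above that, the lower reaction energy is the more negative or less positive one.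

Taken at M06-2X/def2-TZVP, the reaction energy is -0.1 kcal/mol in the methoxy member's case and 6.6 kcal/mol in the methylthio member's: the methoxy member is lower in reaction energy by 6.7 kcal/mol.

At ωB97M-V/def2-TZVP the methoxy member shows a reaction energy of -2.7 kcal/mol, the methylthio member one of 4.0 kcal/mol; the two differ by 6.7 kcal/mol, with the methoxy member the lower.

The difference, the methylthio member's reaction energy less the methoxy member's, is what a formal exchange would cost or give: the methylthio member's reaction forwards together with the methoxy member's backwards.

On going from M06-2X/def2-TZVP to ωB97M-V/def2-TZVP the reaction energy of the methoxy member shifts by -2.6 kcal/mol, the one of the methylthio member by -2.6 kcal/mol; the difference is +6.7 kcal/mol both times: unchanged to the tenth.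

The count for this class covers 527 pairs built from 530 reactions: the median shift of a reaction energy is 0.7 kcal/mol in size, the median change of a difference 0.2 kcal/mol; eight in ten differences change by 0.5 kcal/mol or less; for the 373 pairs that can be ranked at M06-2X/def2-TZVP, the ranking at ωB97M-V/def2-TZVP is the same in 354, reversed in none and too close to call in 19; that count includes this pair.

For one more pair from the class, the difference at M06-2X/def2-TZVP serves as the estimate at ωB97M-V/def2-TZVP, to within 0.5 kcal/mol eight times out of ten; the lower member stays the lower in 354 of 373 pairs that can be ranked; for a single reaction energy the median shift is 0.7 kcal/mol, two times the difference's 0.2 kcal/mol or more; the 0.5 kcal/mol reflects how the differences scatter, not how accurate either level is.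

In this pair the difference is the same to the tenth at both settings, within the rule's 0.5 kcal/mol; and the methoxy member keeps the lower reaction energy from M06-2X/def2-TZVP to ωB97M-V/def2-TZVP.

How often such an estimate holds was counted on some computed cases of the class; for further cases it may hold less often.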